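Problem. For the rearrangement `C/[CH:2]=[CH:8]\N[N:3](C)[C:4](=O)O>>C[C@@H:2]([C:4](=O)O)[C@@H:8]1N[N:3]1C`, how high is the barrier, and how long are C4-C2, N3-C8 and N3-C4 at the transition state? On the convention of the answer: energies are given in electronic energy at B3LYP-D3/TZVP in the gas phase, unless something else is named, and a barrier is counted from the reactant as the data set optimised it on its own. The energies are the RGD1 data set's own, at B3LYP-D3/TZVP; the set assigned the saddle point to this reaction with a trained classifier and reports no path followed from it at a DFT level; bond orders and charges are ours, at B3LYP-D3(BJ)/def2-SVP on the data set's geometries.

Solution. Read the two drawn structures side by side. In the reactant `C/[CH:2]=[CH:8]\N[N:3](C)[C:4](=O)O` the nitrogen N3 carries a methyl group and the carboxyl carbon C4, and it is bonded to a second nitrogen that bears a hydrogen. That second nitrogen is bonded to C8, and C8 is joined to C2 by a double bond. C2 carries a methyl group. In the product `C[C@@H:2]([C:4](=O)O)[C@@H:8]1N[N:3]1C` the carboxyl group stands on C2, and C8, the nitrogen with the hydrogen and N3 make up a ring of three atoms. Three bonds therefore form or break as drawn. The bond C4-C2 forms. The bond N3-C8 forms. The bond N3-C4 breaks. The bond C8-C2 drops to a single bond. The reacting atoms C2, C8, N3 and C4 form a ring of four atoms at the saddle point.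

What does one picture for this saddle point with the structures alone in hand? The forecaster reasoned that the nitrogen bearing the hydrogen feeds electron density into the double bond, so that C2 should be the end that takes up C4. It reasoned that N3 would capture the other end, C8, and close the small ring. The forecaster pictured a cyclic and tight arrangement in which C4 would sit between N3 and C2. It expected the forming bond to C4 to be still long. It expected the ring-closing bond to be the shorter of the two, since the forecaster thought the ring closure to be the more advanced change.

For the three lengths the calculation gives lengths of 1.90 Å for C4-C2 and 1.81 Å for N3-C8 and 1.55 Å for N3-C4 at the transition state. On the carbon-carbon contact, the forecast of 2.10 Å for C4-C2 came out 0.20 Å too long. On the ring closure, the forecast of 1.82 Å for N3-C8 came out 0.01 Å too long, which counts as a hit.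

The next question is how far each bond has changed at the saddle point. On the meaning of the quantities, the charges are IAO charges and the bond orders are of Wiberg's kind, in the IAO basis, at B3LYP-D3(BJ)/def2-SVP on the data set's geometries. The calculation gives a C4-C2 bond order of 0.51 at the transition state, an N3-C8 bond order of 0.44 and an N3-C4 bond order of 0.79. The former double bond shows a C8-C2 bond order of 1.25. Expressed as shares, C4-C2 has made 53% of its change in bond order, and N3-C8 has made 45% of its change in bond order. By this measure, the forecaster's guess that the ring closure would be the more advanced change did not hold. For the breaking bond, N3-C4 has made 32% of its change in bond order. Of the two bonds to the carboxyl carbon, C4-C2 is further along than N3-C4 at the transition state. Over the whole set, the three forming and breaking bonds have made 44% of their change in bond order on average at the transition state, and this is a central transition state.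

Now the height of the barrier. The forecaster argued that a strong bond from carbon to nitrogen would have to break while a ring of three atoms is built. It expected a barrier above that of ordinary pericyclic shifts, but it expected one below the cost of homolytic cleavage. The calculation gives a 75.2 kcal/mol barrier in electronic energy at B3LYP-D3/TZVP in the gas phase (above the reactant as the data set optimised it on its own). On this quantity, the blind forecast of 47.0 kcal/mol for the barrier in electronic energy at B3LYP-D3/TZVP in the gas phase (above the reactant as the data set optimised it on its own) came out 28.2 kcal/mol too low. The two sides are set apart by a reaction energy of 15.3 kcal/mol in electronic energy at B3LYP-D3/TZVP in the gas phase (between the molecules of the two sides, each as the data set optimised it on its own). For the back reaction the calculation gives a 59.9 kcal/mol reverse barrier in electronic energy at B3LYP-D3/TZVP in the gas phase (above the product as the data set optimised it on its own).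

In short: a barrier of 75.2 kcal/mol in electronic energy at B3LYP-D3/TZVP in the gas phase (above the reactant as the data set optimised it on its own); C4-C2 at 1.90 Å and N3-C8 at 1.81 Å and N3-C4 at 1.55 Å at the transition state.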